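In the reaction `O=[C:4]1[CH2:7][C:3](Cl)=[C:6](Cl)[CH2:8][O:1]1>>O=[C:4]=[O:1].Cl[C:3](=[CH2:7])[C:6](Cl)=[CH2:8]`, a chlorine atom sits on each of C3 and C6, the two carbons of the ring double bond, and these carbons stand next to the methylene carbons C7 and C8. The reactant is a six-membered cyclic ester with one ring oxygen. C7 lies between C3 and the carbonyl carbon C4, and C8 lies between C6 and the ring oxygen O1. The ring opens at two places: C7-C4 breaks and C8-O1 breaks. O1-C4 rises to a double bond, and C4, now joined to its two oxygens alone, leaves as carbon dioxide. C7-C3 rises to a double bond, C6-C8 rises to a double bond, and C3-C6 drops to a single bond, which gives an open-chain diene with C7 and C8 as its terminal methylene carbons.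

The numbers of 45 reactions of our own computing, each, as drawn, a retro-hetero-Diels-Alder loss of carbon dioxide from a 3,6-dihydro-2-pyranone to a diene, stand together on a card (a summary in numbers, counted over reactions of one class) of this reaction's class; without exception they start from a 3,6-dihydro-2-pyranone with groups at positions 4 and 5, neither of them an aryl or hetaryl group; their size: 9 to 12 non-hydrogen atoms in all. All energies here are electronic, at ωB97M-V/def2-TZVP//B3LYP-D3(BJ)/def2-SVP in the gas phase, and a barrier is measured from the minimum at the reactant end of the path. Half of the card's barriers lie under 45.3 kcal/mol, half over it; the middle eight tenths reach from 36.4 kcal/mol to 50.5 kcal/mol. As an estimate for a member left out, the median of the others has a mean absolute error of 3.3 kcal/mol; for 58% of the members it lies within two kcal/mol. The other members' median gives this reaction 45.3 kcal/mol. Computed, this reaction's barrier comes to 47.9 kcal/mol. Of the card's barriers eight in ten fill a range, and this one lies inside it. The estimate came out 2.6 kcal/mol too low, a miss smaller than the card's mean error of 3.3 kcal/mol. At the saddle point, for C7-C4 eight of ten of the card's reactions have 1.69 Å to 1.80 Å, the card estimates 1.75 Å, and the calculation gives 1.77 Å; for C8-O1 eight of ten of the card's reactions have 2.14 Å to 2.22 Å, the card estimates 2.19 Å, and the calculation gives 2.18 Å.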